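The bonds to be made and broken, by their atom labels: which are they in `CO[C:9](=[O:3])[N-:7][N+:4]#[C:5]c1ccc([N+](=O)[O-])cc1>>CO[c:9]1[o:3][c:5](-c2ccc([N+](=O)[O-])cc2)[n:4][n:7]1`?

As drawn, from left to right, this step is a ring closure of an N-acyl nitrile imine to a 1,3,4-oxadiazole. The ring closes through the carbonyl oxygen of the alkoxycarbonyl group on nitrogen, not through that group's alkoxy oxygen.

Start on the left. What is this molecule? It is an open chain. C9 carries a methoxy group, a double bond to O3 and a single bond to N7. N7 bears a formal negative charge and is joined to N4, which bears a formal positive charge. N4 is tied by a triple bond to C5, and C5 carries a phenyl ring with a nitro group para to that link.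

And on the right? The product is a five-membered ring. Read round it and you meet O3, C5, N4, N7 and C9, and you find O3 bonded to both carbons. N4 and N7 carry no formal charge on this side.

Which bond is new? C5-O3 forms, and it closes the ring. Which bond is gone? You will find none: every link of the chain is still there on the right, and the change lies in the bond orders as drawn. Write the ring with localised double bonds and you can read them off. C9-O3 drops to a single bond. N7-C9 rises to a double bond. C5-N4, a triple bond on the left, stands as a double bond in the ring.

What about the neighbours? O3 has one neighbour on the left and two on the right. C5 has two on the left and three on the right: N4, O3 and the phenyl ring.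

All energies are electronic energies in the gas phase; the geometries come from B3LYP-D3(BJ)/def2-SVP and stay the same at both levels; a reaction energy is the difference between the reactant and the product, each at its lowest located minimum. This step's reaction energy reads -23.1 kcal/mol at B3LYP-D3(BJ)/def2-SVP and -32.3 kcal/mol at ωB97M-V/def2-TZVP: a shift of -9.2 kcal/mol. For this class (134 counted steps), shifts run from -9.7 kcal/mol to -8.1 kcal/mol in eight cases of ten, with a median of -8.9 kcal/mol; this step is among those counted and lies inside that span. As to a further step of the class, take 8.9 kcal/mol off the value at B3LYP-D3(BJ)/def2-SVP, and the result estimates its reaction energy at ωB97M-V/def2-TZVP, give or take 0.8 kcal/mol, as far as that span reaches from the median; that margin is on the change of level alone. For this step the rule yields -23.1 kcal/mol less 8.9 kcal/mol, that is -32.0 kcal/mol; the value computed at ωB97M-V/def2-TZVP is -32.3 kcal/mol, 0.3 kcal/mol away, inside the margin.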